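`C=C[C@H]1C[C:3](=[O:7])c2ccccc2S1.[MnH:1]<-1<-2(<-[C-]#[O+])(<-[P:4](C)(CC[NH:8]2CC[P:2]1(C)C)C)<-[C-]#[O+]`

Our organic partner is a ketone, C3 double-bonded to O7, held in a six-membered ring with a sulfur atom; that ring is fused to a benzene ring and carries a vinyl group on the ring carbon bonded to sulfur. C3 and O7 are where the partner takes part, and here is the step: `C=C[C@H]1C[C:3](=[O:7])c2ccccc2S1.[MnH:1]<-1<-2(<-[C-]#[O+])(<-[P:4](C)(CC[NH:8]2CC[P:2]1(C)C)C)<-[C-]#[O+]>>C=C[C@H]1C[C@@H:3]([O-:7])c2ccccc2S1.[Mn+:1]<-1<-2(<-[P:4](CC[NH:8]1CC[P:2]2(C)C)(C)C)(<-[C-]#[O+])<-[C-]#[O+]`. Energies and structures were computed with OrbMol v2 (a neural network potential). The two drawn molecules lie together as one complex at the start. In the drawing an arrow marks a bond for which the ligand gives both electrons. In the starting complex Mn1 carries two carbon monoxide ligands and an amine pincer with two dimethylphosphino arms. On that metal we find H1, and on N8 of the pincer we find H8. The step is a hydride transfer from manganese to a carbonyl carbon, which gives an ion pair. By the drawing, C3-H1 forms, and Mn1-H1 breaks. In the end drawing C3 carries the former H1 and O7 as well as its two ring neighbours, O7 bears the negative charge and Mn1 the positive one, while the vinyl group stays where it was.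

The drawing leaves us with questions. How far has H1 travelled at the top? Does O7 reach H8 by then? What holds the pincer to the metal along the way? Does Mn1 let go of H1 at the finish, and do the two charged partners part?

Bond lengths at the start and the end are left out, as too few were checked. For the top we have a full set of distances. C3-H1 is 1.64 Å at the top, and Mn1-H1 is 1.71 Å at the top. O7···H8 is 1.93 Å at the top, and N8-H8 is 1.03 Å at the top. At the top O7-C3 stands at 1.25 Å. Mn1-N8 is 2.15 Å at the top, and Mn1-P2 is 2.24 Å at the top. At the top Mn1-P4 reads 2.28 Å. Moving on to the finish, we answer the last two questions. It is not drawn, but at the end H1 is still held by Mn1 as well. At the end H8 is still on N8 and holds O7, and the two ions lie together as a pair.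

We turn to the energies. The complex was treated as a singlet at all three points. OrbMol v2 aims to copy ωB97M-V/def2-TZVPD; a small network taught at that level on like steps corrected the electronic energies. The electronic energies include no zero-point energy, while a hydrogen moves in this step. Values are gas-phase electronic energy, measured from the starting form. Climbing to the top, we read a barrier of 6.9 kcal/mol. The start is one located arrangement of the partners, in one conformer, which need not be the lowest. The second minimum sits 2.1 kcal/mol above the first, and we write down 4.8 kcal/mol for the reverse step.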